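`C/[CH:7]=[CH:5]\[O:1][C:2](N)=O`

On seeing the structures, the forecaster pictured a carbamoyl group handed from oxygen to carbon across the enol double bond in a single event. It reasoned that the migrating carbon would be bonded in part to both O1 and C7 in a ring of four atoms. The forecaster argued that so small a ring should offer no cyclic stabilisation of its own. It thought that the amide nitrogen could ease the partial heterolysis of the carbon-oxygen bond by donating charge into the carbamoyl carbon, but that this donation would not remove the cost of the small ring. The methyl group on C7 was thought to make that carbon somewhat more nucleophilic toward C2. From these considerations the forecaster expected a barrier of the size it associated with four-centre acyl migrations in neutral molecules. The forecaster judged the product to be the more stable side, though it expected the energy released to be limited. It inferred that the transition state should be central. Accordingly, it expected the breaking carbon-oxygen bond to be well stretched but not gone, and it expected the forming carbon-carbon distance to be a little longer than the breaking one.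

What can be read directly from the drawn structures is as follows. The reactant is `C/[CH:7]=[CH:5]\[O:1][C:2](N)=O` and the product is `C[CH:7]([C:2](N)=O)[CH:5]=[O:1]`. In the reactant C2 carries the amino group and a carbonyl oxygen and is attached to O1. Between reactant and product C2-O1 breaks and C2-C7 forms. C5-O1 rises to a double bond, and C5-C7 drops to a single bond. The four reacting atoms O1, C5, C7 and C2 make up the ring at the saddle point.

The geometry of that saddle point comes next. The calculation gives 2.45 Å for C2-C7 and 2.04 Å for C2-O1 at the transition state. A word on definitions is needed for the electronic description: by bond order is meant the Wiberg bond order in the IAO basis, by charge the IAO charge, at B3LYP-D3(BJ)/def2-SVP on the data set's geometries. For the two bonds to the migrating carbon the calculation gives a bond order of 0.22 for C2-O1 at the transition state and a bond order of 0.15 for C2-C7. Within the enol fragment it gives a bond order of 1.16 for C5-O1 and a bond order of 1.38 for C5-C7. The charges found are a charge of 0.56 e on C2, a charge of -0.58 e on O1 and a charge of -0.18 e on C7. On how far each bond has come: C2-O1 has made 80% of its change in bond order, and C2-C7 has made 15% of its change in bond order. C2-O1 is further along than C2-C7 at the transition state. On average the two forming and breaking bonds stand at 48% of their change in bond order at the transition state.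

The energies need their convention stated: barriers are counted from the reactant as the data set optimised it on its own; unless something else is named they are given in electronic energy, in the gas phase, at B3LYP-D3/TZVP. The saddle point and the energies, at B3LYP-D3/TZVP, come from the RGD1 data set, which assigned the saddle point to this reaction with a trained classifier and reports no path followed from it at a DFT level; ours, on the data set's geometries, are the bond orders and charges, at B3LYP-D3(BJ)/def2-SVP. For the forward direction the calculation gives a barrier in electronic energy at B3LYP-D3/TZVP in the gas phase (above the reactant as the data set optimised it on its own) that comes to 66.9 kcal/mol. Between the two sides it gives a -4.2 kcal/mol reaction energy in electronic energy at B3LYP-D3/TZVP in the gas phase (between the molecules of the two sides, each as the data set optimised it on its own). For the back reaction it gives a 71.1 kcal/mol reverse barrier in electronic energy at B3LYP-D3/TZVP in the gas phase (above the product as the data set optimised it on its own).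

The verdicts can now be taken item by item. On the breaking bond: the blind forecast of 1.95 Å for C2-O1 at the transition state came out 0.09 Å too short, which counts as a hit. On the forming bond: the forecast of 2.15 Å for C2-C7 came out 0.30 Å too short. On the position of the transition state: the blind forecast that the transition state would be central holds: this is a central transition state. On the barrier: the blind forecast of 44.0 kcal/mol for the barrier in electronic energy at B3LYP-D3/TZVP in the gas phase (above the reactant as the data set optimised it on its own) came out 22.9 kcal/mol too low.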